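In the step `FC(F)C[C@:8]1([Cl:2])[N:5]=[N:1]1>>FC(F)C[C:8][Cl:2].[N:5]#[N:1]`, which bonds are made and broken, and what are the molecules on its two sides?

The step drawn here, read from left to right, is a loss of dinitrogen from a diazirine to a carbene.

Two bonds break: C8-N5 and C8-N1. The drawing has no new bond between atoms that were unbonded in the reactant. Between N5 and N1 only the drawn order changes: N5-N1 is double in the reactant `FC(F)C[C:8]1([Cl:2])[N:5]=[N:1]1` and triple in the product `[N:5]#[N:1]`. The reactant is a three-membered ring of C8, N5 and N1. Outside the ring, C8 carries Cl2 and a methylene carbon, and that methylene carbon bears a difluoromethyl group. On the product side stand two separate molecules. One is dinitrogen, made up of N5 and N1. The other is `FC(F)C[C:8][Cl:2]`, in which C8 has two bonded partners, Cl2 and the methylene carbon of the chain.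

The comparison is of electronic energies in the gas phase; both levels are run on one set of geometries, from B3LYP-D3(BJ)/def2-SVP; a reaction energy is the difference between the separate, relaxed molecules of the two sides. This step's reaction energy is 16.0 kcal/mol at B3LYP-D3(BJ)/def2-SVP and 7.8 kcal/mol at B3LYP-D3(BJ)/def2-TZVP, a shift of -8.2 kcal/mol. Over 107 counted steps of this class, the shift has a median of -7.9 kcal/mol, eight of ten from -8.5 kcal/mol to -7.2 kcal/mol; among those counted, this step lies inside that span. With a further step of this class in hand, the estimate of the reaction energy at B3LYP-D3(BJ)/def2-TZVP is the value at B3LYP-D3(BJ)/def2-SVP less 7.9 kcal/mol, allowing 0.7 kcal/mol (how far that span reaches from its median); the margin tells how well the one level can stand in for the other in this class, not how accurate either is. For this step the rule yields 16.0 kcal/mol less 7.9 kcal/mol, that is 8.1 kcal/mol; the calculation at B3LYP-D3(BJ)/def2-TZVP has 7.8 kcal/mol, 0.3 kcal/mol away, inside the margin.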